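`C[C:1]#[N+:4][N-:9][C:7](c1ccc(F)cc1)=[CH2:5]`

Notes on this one, read off the drawing. C1 carries a methyl group and is triple-bonded to N4, which has the formal plus charge. N9, next to it, has the formal minus charge and is bonded to C7. C7 holds a para-fluorophenyl ring and a double bond to C5, a methylene end with two hydrogens. The reaction as drawn: `C[C:1]#[N+:4][N-:9][C:7](c1ccc(F)cc1)=[CH2:5]>>C[C:1]1=[N:4][N:9]=[C:7](c2ccc(F)cc2)[CH2:5]1`. The step drawn here, read from left to right, is a 1,5-electrocyclisation of an N-vinyl nitrile imine.

The drawn product holds a five-membered ring. C1-C5 forms, joining the methyl-bearing carbon to the methylene end. C1-N4 drops to a double bond, N9-C7 rises to a double bond and C7-C5 drops to a single bond, and both formal charges are gone.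

Between these two ends lies one saddle point. How high is it? And when I write down "the barrier", which number do I mean, and how far does it move when the kind of energy changes?

For everything below, the level is ωB97M-V/def2-TZVP//B3LYP-D3(BJ)/def2-SVP in the gas phase and the energies are given in electronic energy, unless something else is named; a barrier is counted from the reactant at its lowest located minimum. On that footing the step has a 13.8 kcal/mol barrier in electronic energy above the reactant at its lowest located minimum at ωB97M-V/def2-TZVP//B3LYP-D3(BJ)/def2-SVP in the gas phase.

Now through the kinds of energy, starting from this bare electronic number. Zero-point energy is the vibrational energy a molecule keeps even in its lowest vibrational state. Including it, the step shows a 13.0 kcal/mol barrier in electronic energy with zero-point energy above the reactant at its lowest located minimum at ωB97M-V/def2-TZVP//B3LYP-D3(BJ)/def2-SVP in the gas phase. Written as a shift, going from electronic energy to electronic energy with zero-point energy at B3LYP-D3(BJ)/def2-SVP in the gas phase moves the barrier, counted from the reactant at its lowest located minimum, by 0.8 kcal/mol, which counts as about the same.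

Enthalpy is next, and the step comes with a 12.4 kcal/mol barrier in enthalpy above the reactant at its lowest located minimum at ωB97M-V/def2-TZVP//B3LYP-D3(BJ)/def2-SVP in the gas phase. As a shift, going from electronic energy to enthalpy at B3LYP-D3(BJ)/def2-SVP in the gas phase lowers the barrier, counted from the reactant at its lowest located minimum, by 1.4 kcal/mol.

Then free energy, where the calculation gives a 14.0 kcal/mol barrier in free energy (harmonic, 1 atm) above the reactant at its lowest located minimum at ωB97M-V/def2-TZVP//B3LYP-D3(BJ)/def2-SVP in the gas phase. Seen as a shift, going from electronic energy to free energy (harmonic, 1 atm) at B3LYP-D3(BJ)/def2-SVP in the gas phase moves the barrier, counted from the reactant at its lowest located minimum, by 0.2 kcal/mol, which counts as about the same.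

Taking the low modes first, the step has a 13.7 kcal/mol barrier in free energy (low modes after Grimme, 1 atm) above the reactant at its lowest located minimum at ωB97M-V/def2-TZVP//B3LYP-D3(BJ)/def2-SVP in the gas phase. Here going from electronic energy to free energy (low modes after Grimme, 1 atm) at B3LYP-D3(BJ)/def2-SVP in the gas phase moves the barrier, counted from the reactant at its lowest located minimum, by 0.1 kcal/mol, which counts as about the same.

Switching the standard state, the step shows a 14.0 kcal/mol barrier in free energy (harmonic, 1 M) above the reactant at its lowest located minimum at ωB97M-V/def2-TZVP//B3LYP-D3(BJ)/def2-SVP in the gas phase. The same switch on the other treatment brings a 13.7 kcal/mol barrier in free energy (low modes after Grimme, 1 M) above the reactant at its lowest located minimum at ωB97M-V/def2-TZVP//B3LYP-D3(BJ)/def2-SVP in the gas phase.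

Where does the step lead? The step has a reaction energy of -52.1 kcal/mol in electronic energy between the minima at the two ends of the path at ωB97M-V/def2-TZVP//B3LYP-D3(BJ)/def2-SVP in the gas phase. The path shows a reaction energy of -41.7 kcal/mol in electronic energy between the minima at the two ends of the path at B3LYP-D3(BJ)/def2-SVP in the gas phase.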